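Which bonds have to be made and broken in `C[C@H:9]1[C:2](c2ccc(Br)cc2)=[CH:8][CH2:1][S:6]1(=O)=O>>C/[CH:9]=[C:2](\c1ccc(Br)cc1)[CH:8]=[CH2:1].O=[S:6]=O`? Two bonds break, C9-S6 and C1-S6, and both of them end at the sulfur S6. No new bond joins two atoms that were apart in the reactant. C9-C2 rises to a double bond, C8-C1 rises to a double bond, and C2-C8 drops to a single bond.

Now read the reactant with me, atom by atom. What is the ring? It is a five-membered ring: S6, C1, C8, C2, C9, and back to S6. S6 carries two oxygens, so the ring holds a sulfone group. C1 is a methylene carbon between S6 and C8. C8 bears one hydrogen and is doubly bonded to C2. C2 bears the bromophenyl group. C9 bears the methyl group and one hydrogen, and it is the one stereocentre of the reactant as drawn.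

What do you get on the other side? Two molecules: the diene `[CH2:1]=[CH:8]/[C:2](=[CH:9]/C)c1ccc(Br)cc1` and sulfur dioxide, `O=[S:6]=O`. The carbons stay in their sequence: C9, C2, C8, C1. The sulfur leaves both ends of that chain. Look at C2: its double bond has C8 as partner in the reactant and C9 as partner in the diene. Now look at C8: its double bond has C2 as partner in the reactant and C1 as partner in the diene. The one double bond of the ring thus gives way to the two double bonds of the chain. In the diene, C9 is a doubly bonded carbon with the methyl group and one hydrogen, and you no longer have a stereocentre there. Does any hydrogen change its carbon? None does, and S6 keeps both of its oxygens. So the ring opens and sulfur dioxide leaves in one step. How high is the pass on that path?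

Each number in a solvent rests on single points at the gas-phase geometries, in electronic energy at B3LYP-D3(BJ)/def2-SVP, and is set against the gas phase; the barrier is counted from the minimum at the reactant end of the path; up to 0.5 kcal/mol counts as about the same. The calculation gives a barrier of 20.2 kcal/mol in the gas phase. The conductor-like model raises the barrier by 2.0 kcal/mol in acetonitrile and raises it by 1.1 kcal/mol in toluene. SMD raises the barrier by 2.1 kcal/mol in acetonitrile and raises it by 1.1 kcal/mol in toluene. Which of the two continuum models is used, the conductor-like one or SMD, moves the barrier by no more than 0.5 kcal/mol for either solvent. By charge is meant the IAO charge. The labelled atoms are the ring carbons C9, C2, C8 and C1 and the sulfur S6; at them C9-S6 and C1-S6 break, C9-C2 and C8-C1 rise to double bonds, and C2-C8 drops to a single bond. The labelled atoms bear 0.61 e less charge, whatever its sign, at the transition state than at the reactant end of the path. Of every 100 steps computed alike whose labelled atoms bear over 0.10 e less charge, signs aside, at the transition state, acetonitrile in the conductor-like model lowers the barrier in 31, leaves it about the same in 35 and raises it in 34: this step is one of the 34 with the higher barrier; in SMD acetonitrile raises this step's barrier. B3LYP-D3(BJ)/def2-SVP puts this step's gas-phase barrier too low: on the same geometries ωB97M-V/def2-TZVP gives 32.7 kcal/mol.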